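The bonds that have to be made in `Fc1ccccc1[C:7]#[N+:9][S-:5].CC[C:1]#[CH:4]>>CC[c:1]1[s:5][n:9][c:7](-c2ccccc2F)[cH:4]1` are C7-C4 and S5-C1, and no bond has to be broken outright. The step drawn here, read from left to right, is a 1,3-dipolar cycloaddition of a nitrile sulfide to an alkyne. The nitrile sulfide `Fc1ccccc1[C:7]#[N+:9][S-:5]` is a chain of three heavy atoms: C7 is triple-bonded to N9, and N9 is singly bonded to the terminal S5. Its formal charges are drawn as positive on N9 and negative on S5, which leaves the molecule neutral overall. C7 bears a benzene ring that has a fluorine in the ortho position, on the ring carbon next to the one attached to C7. N9 and S5 bear no further substituent. The alkyne `[CH:4]#[C:1]CC` has four carbons in an unbranched chain. Its terminal carbon C4 bears one hydrogen, and its internal carbon C1 bears an ethyl group. The reacting atoms are the two ends of the chain C7, N9, S5 and the two carbons of C4-C1, while N9, the middle atom, gains no new partner. The pairing as drawn joins the aryl-bearing C7 to the hydrogen-bearing C4, and the sulfur S5 to the ethyl-bearing C1. C7-N9 and C4-C1 are both drawn as triple bonds on the left, and both lie in a ring on the right. The product `CC[c:1]1[cH:4][c:7](-c2ccccc2F)[n:9][s:5]1` contains a new five-membered ring of S5, N9, C7, C4 and C1, in which C7 bears the fluorophenyl group, C4 its hydrogen and C1 the ethyl group. Geometries from B3LYP-D3(BJ)/def2-SVP; on them electronic energies in the gas phase, barriers from the separated molecules. At B3LYP-D3(BJ)/def2-SVP this step's barrier is 7.5 kcal/mol, at B3LYP-D3(BJ)/def2-TZVP 9.7 kcal/mol: a move by +2.2 kcal/mol. Its class, 298 steps computed alike, has a median of +2.4 kcal/mol for that change, with eight of ten from +1.8 kcal/mol to +3.4 kcal/mol: this step lies inside that span. In eight of ten or more of these steps the class's median, added to the barrier at B3LYP-D3(BJ)/def2-SVP, gave the barrier at B3LYP-D3(BJ)/def2-TZVP to within 1.0 kcal/mol: on a next step of the class computed alike allow for that much. For this step the sum is 9.9 kcal/mol and the barrier at B3LYP-D3(BJ)/def2-TZVP 9.7 kcal/mol: 0.2 kcal/mol apart, within the allowance.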